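A: On seeing the structures, the forecaster thought of a four-centre exchange of single bonds. The reactant is `C=[CH:2][CH2:9][C:5](N)(O)[NH:4]C`, and the products are `C=C(N)O` and `C=CNC`.

B: Which atoms make up the four centres?

A: N4, C5, C9 and C2. Between reactant and products N4-C2 forms, C9-C2 breaks and C5-N4 breaks. C5-C9 rises to a double bond. With labels the step is `C=[CH:2][CH2:9][C:5](N)(O)[NH:4]C>>N[C:5](O)=[CH2:9].C=[CH:2][NH:4]C`.

B: What did the forecaster make of such a ring?

A: The forecaster reasoned that a four-centre reorganisation of saturated bonds would have no favourable orbital arrangement. It reasoned that the barrier should therefore be costly to climb. The forecaster pictured a polarised ring with opposite charges inside it.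

B: Did it see any help from the groups?

A: Yes. The forecaster argued that the amino and hydroxyl groups on C5 would stabilise positive character there as the bond to nitrogen stretched. It thought that the methylated nitrogen would leave as a negative centre and would seek the vinylic carbon.

B: And the geometry?

A: The forecaster expected both carbon-nitrogen bonds to be stretched to almost the same distance in the ring. It reasoned that the breaking one should be slightly the longer of the two, since the carbon being left would be well stabilised. The forecaster judged that the two products should both be reasonably stabilised, and it expected a central transition state.

B: Then the geometry at the saddle point. What are the distances?

A: The calculation gives 1.52 Å for N4-C2 and 2.07 Å for C9-C2 and 1.64 Å for C5-N4 at the transition state.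

B: How are the bond orders defined?

A: On definitions: the bond orders are of Wiberg's kind, in the IAO basis and the charges are IAO charges, at B3LYP-D3(BJ)/def2-SVP on the data set's geometries. The ring shows a bond order of 0.87 for N4-C2 at the transition state and a bond order of 0.71 for C5-N4.

B: And the carbon-carbon bond that breaks?

A: There the bond order of C9-C2 at the transition state, 0.47, is smaller than that of C5-N4, 0.71. The neighbouring bond has a bond order of 1.07 for C5-C9 at the transition state.

B: How far has each bond changed?

A: In shares of the change: N4-C2 has made 74% of its change in bond order, and C9-C2 has made 55% of its change in bond order. For the third, C5-N4 has made 29% of its change in bond order. Over the set, on average the three forming and breaking bonds stand at 53% of their change in bond order.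

B: What of the charges in the ring?

A: The calculation puts 0.42 e on C5 and -0.52 e on C9. Nitrogen carries -0.14 e on N4.

B: Now the energies. Under which convention?

A: On the convention: what follows is electronic energy at B3LYP-D3/TZVP in the gas phase wherever nothing else is named, with each barrier counted from the reactant as the data set optimised it on its own. The RGD1 data set reports no path followed from this saddle point at a DFT level; it assigned the saddle point to this reaction with a trained classifier; the energies, at B3LYP-D3/TZVP, are the set's own, and the bond orders and charges are ours, at B3LYP-D3(BJ)/def2-SVP on the set's geometries.

B: How high is the saddle point?

A: The calculation gives a barrier of 80.4 kcal/mol in electronic energy at B3LYP-D3/TZVP in the gas phase (above the reactant as the data set optimised it on its own).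

B: And the two sides against each other?

A: The calculation gives a reaction energy of 16.9 kcal/mol in electronic energy at B3LYP-D3/TZVP in the gas phase (between the molecules of the two sides, each as the data set optimised it on its own). For the way back it gives a 63.5 kcal/mol reverse barrier in electronic energy at B3LYP-D3/TZVP in the gas phase (above the separate products, each as the data set optimised it on its own).

B: Then item by item. The new bond to nitrogen?

A: On N4-C2: the blind forecast of 2.05 Å for N4-C2 at the transition state is 0.53 Å longer than the calculated value.

B: The old one?

A: On C5-N4: the forecast of 2.15 Å for C5-N4 is 0.51 Å longer than the calculated value.

B: The position of the saddle point?

A: On position: the blind forecast that the transition state would be central holds: the saddle point is central.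

B: And the height?

A: On the barrier: the blind forecast of 56.0 kcal/mol for the barrier in electronic energy at B3LYP-D3/TZVP in the gas phase (above the reactant as the data set optimised it on its own) lies 24.4 kcal/mol under the calculated value.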